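Which bonds have to be made and broken in `C[C:9]#[N+:6][CH2-:8].FC(F)[C:2](C1CC1)=[O:4]>>C[C:9]1=[N:6][CH2:8][O:4][C@:2]1(C(F)F)C1CC1`, and what sits at the reacting atoms?

The step drawn here, read from left to right, is a 1,3-dipolar cycloaddition of a nitrile ylide to a carbonyl group.

Two new bonds have to be made, C9-C2 and C8-O4, and the double bond C2-O4 drops to a single bond. On the left stands the nitrile ylide `[CH2-:8][N+:6]#[C:9]C`. Its C9 carries a methyl group and a triple bond to N6; N6 bears the positive formal charge and is joined to C8, a methylene end with the negative formal charge. Its partner is the ketone `[O:4]=[C:2](C(F)F)C1CC1`, whose carbonyl carbon C2 carries a difluoromethyl group and a cyclopropyl group, with O4 as the carbonyl oxygen. On the right stands `C[C:9]1=[N:6][CH2:8][O:4][C@:2]1(C(F)F)C1CC1`, a molecule with a five-membered ring that holds one oxygen and one nitrogen, and with no formal charges. The carbon-nitrogen triple bond of the ylide is a double bond in this ring. C8 is now a methylene group between N6 and O4. C2 now has four single bonds, to O4, to C9 and to its two groups, and it is drawn as a stereocentre of one defined configuration.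

The comparison is of electronic energies in the gas phase; both levels are run on one set of geometries, from B3LYP-D3(BJ)/def2-SVP; by reaction energy is meant the difference between the separate, relaxed molecules of the two sides.

This step's reaction energy reads -62.1 kcal/mol at M06-2X/def2-TZVP and -64.0 kcal/mol at ωB97M-V/def2-TZVP; that is a shift of -1.9 kcal/mol.

Within the class, over 51 counted steps, the median shift is -1.4 kcal/mol and eight of ten fall between -1.8 kcal/mol and -1.0 kcal/mol; among those counted, this step lies under that span.

As to a further step of the class, the estimate of the reaction energy at ωB97M-V/def2-TZVP is the value at M06-2X/def2-TZVP less 1.4 kcal/mol, usually to within 0.4 kcal/mol, as far as that span reaches from the median; such a margin covers the move from one level to the other and says nothing of the error left at the second.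

On this step: -62.1 kcal/mol less 1.4 kcal/mol gives -63.5 kcal/mol; at ωB97M-V/def2-TZVP the calculation gives -64.0 kcal/mol, 0.5 kcal/mol away, outside the margin.

How often such an estimate holds was counted on some computed cases of the class; for further cases it may hold less often.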